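Take the step `c1(ccccc1)COC(OC[C@@H]1[C@H](C[C@H:8]([O:6][C:4](C)=[O:1])[CH2:7]1)OC(=O)OCc1ccccc1)=O>>C[C:4](=[O:6])[OH:1].c1(COC(=O)O[C@@H]2[C@@H](COC(OCc3ccccc3)=O)[CH:7]=[CH:8]C2)ccccc1`. Three bonds on the drawing have to change outright: O1-H7 forms, while O6-C8 and C7-H7 break. The drawing shows a loss of acetic acid from an acetate. What has to be known before any number can mean something? The atoms come first. C8 is a ring carbon that carries O6 of the acetate group and one hydrogen. C7 is the ring methylene next to it, and H7 is one of its two hydrogens. The ring has five members. The carbon on the other side of C7 bears a methylene with a benzyl carbonate on it, and the next ring carbon bears a second benzyl carbonate directly; another ring methylene joins that carbon to C8. Neither carbonate carries a labelled atom.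

The acetate group has a part of its own. O1, its carbonyl oxygen, receives H7, so C4-O1 becomes single and C4-O6 becomes a double bond. In the ring, C8-C7 rises to a double bond.

A drawing of the two sides leaves several things open. Where does H7 stand at the transition state, between C7 and O1? How much has O6-C8 stretched? The saddle point has to be looked at directly, and it shows 1.28 Å for O1-H7 and 1.98 Å for O6-C8 and 1.34 Å for C7-H7. Against these stand O6-C8 at 1.44 Å in the path's first minimum and C7-H7 at 1.09 Å at the reactant end of the path, and then O1-H7 at 0.98 Å in the path's last minimum.

Distances say nothing direct about how much bonding each contact carries, so what do the electrons do? Here, GFN2-xTB provided the bond orders, of Wiberg's kind. The three bonds that appear or vanish on the drawing carry O1-H7 with a bond order of 0.38 at the saddle point, O6-C8 with a bond order of 0.34 and C7-H7 with a bond order of 0.44. And the bonds that change their order? The acetate carbon has C4-O1 with a bond order of 1.40 and C4-O6 with a bond order of 1.48, and the ring has C8-C7 with a bond order of 1.37.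

What remains is the cost of reaching this structure. The neural network potential OrbMol v2 supplied both geometries and energies. The potential approximates ωB97M-V/def2-TZVPD. A small network trained on like steps at the potential's target DFT level corrected the electronic energies. For the energies, barriers start from the starting minimum, as gas-phase free energy (low modes treated after Grimme, 298 K, 1 atm). The calculation finds for this step a barrier that comes to 43.1 kcal/mol. And what is the balance once acetic acid and the cyclopentene have formed? The step comes out with a reaction energy of 7.8 kcal/mol between the minima at either end, with the products still together as one complex. The path started from one starting conformer. The thermal terms come from the potential without the correction.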